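In `C=C/[CH:9]=[N+:2](/C)[O-:6]`, C9 carries a vinyl group and one hydrogen and is joined by a double bond to N2. N2 carries a methyl group and O6; as drawn, N2 bears a formal positive charge and O6 a formal negative charge. This partner is a nitrone, and C9, N2 and O6 make up its three-atom reacting unit. In `NC(=O)[CH:1]=[CH2:7]`, C1 carries a primary amide group and one hydrogen and is joined by a double bond to C7, a methylene end. This partner is acrylamide, and C1 and C7 make up its two-atom reacting unit. Written out with the same labels, the step is `C=C/[CH:9]=[N+:2](/C)[O-:6].NC(=O)[CH:1]=[CH2:7]>>C=C[C@H:9]1[N:2](C)[O:6][CH2:7][C@@H:1]1C(N)=O`. Reading the labels across the arrow, C9 is bonded to C1 on the right-hand side, and O6 is bonded to C7. Two bonds therefore form, C9-C1 and O6-C7. C9-N2 drops to a single bond, and C1-C7 drops to a single bond. C9, N2, O6, C7 and C1 now stand in a five-membered ring: N2 is bonded to C9 and O6, O6 to C7, C7 to C1 and C1 to C9. The amide group therefore stands on the ring carbon next to C9, and the methylene end C7 lies between O6 and C1. The vinyl group stays on C9 outside the ring with its double bond as drawn, and the methyl group stays on N2. The product as drawn, `C=C[C@H:9]1[N:2](C)[O:6][CH2:7][C@@H:1]1C(N)=O`, carries no formal charges and has defined stereocentres at C9 and C1. At the saddle point of this step, the reacting atoms form a ring of five atoms, and the saddle's shape is endo, with the amide carbonyl group s-cis to the reacting C1-C7 double bond.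

Energies are electronic, at B3LYP-D3(BJ)/def2-SVP; the barrier is counted from the complex of the two partners; each number in a solvent rests on single points at the gas-phase geometries and is set against the gas phase; 0.5 kcal/mol or less counts as about the same. The calculation finds a barrier of 15.2 kcal/mol in the gas phase for this step. Acetonitrile raises the barrier by 1.8 kcal/mol in the conductor-like model and raises it by 1.6 kcal/mol in SMD. Toluene raises the barrier by 0.9 kcal/mol in the conductor-like model and raises it by 0.9 kcal/mol in SMD. Of the two solvents in the conductor-like model, acetonitrile gives the higher barrier, by 0.9 kcal/mol. The charges are IAO charges. The labelled atoms are C9, N2 and O6 of the nitrone and C1 and C7 of acrylamide; at these atoms C9-C1 and O6-C7 form, and C9-N2 and C1-C7 each drop to a single bond. The labelled atoms bear 0.35 e less charge, whatever its sign, at the transition state than at the reactant end of the path. Of every 100 steps computed alike whose labelled atoms bear over 0.10 e less charge, signs aside, at the transition state, acetonitrile in the conductor-like model lowers the barrier in 31, leaves it about the same in 35 and raises it in 34: this step is one of the 34 with the higher barrier; in SMD acetonitrile raises this step's barrier.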